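`O=[C:2]1[CH:5]=[C:6](Oc2ccccc2)[C@H:9]1F`

Look at the four-membered ring as drawn and go round it atom by atom. C2 carries the carbonyl oxygen, C5 carries a hydrogen, C6 carries the phenoxy group, and C9 carries a fluorine and a hydrogen. Here is the step: `O=[C:2]1[CH:5]=[C:6](Oc2ccccc2)[C@H:9]1F>>O=[C:2]=[CH:5]/[C:6](Oc1ccccc1)=[CH:9]/F`. As drawn, from left to right, this step is an electrocyclic ring opening of a cyclobutenone to a vinylketene.

What changes between the two sides? You can read that off the structures. C2-C9 breaks, and the ring is gone. C2-C5 rises to a double bond, C6-C9 rises to a double bond, and C5-C6 drops to a single bond. The fluorine stays on C9, and the phenoxy group stays on C6.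

You have one set of geometries here: the saddle point and the minima on both sides were optimised at B3LYP-D3(BJ)/def2-SVP, and every other level is a single point on those geometries. What do you want to know? How high is the barrier at each level, and how far does the number differ from level to level? Barriers are counted from the reactant at its lowest located minimum; unless something else is named they are given in electronic energy, in the gas phase, at B3LYP-D3(BJ)/def2-SVP.

At the level of the geometry, this step has a 22.6 kcal/mol barrier in electronic energy above the reactant at its lowest located minimum at B3LYP-D3(BJ)/def2-SVP in the gas phase. What about the single points? Take them in turn. The first one gives a 26.4 kcal/mol barrier in electronic energy above the reactant at its lowest located minimum at M06-2X/6-31G(d)//B3LYP-D3(BJ)/def2-SVP in the gas phase. The second one gives a 23.1 kcal/mol barrier in electronic energy above the reactant at its lowest located minimum at PBE0-D3(BJ)/def2-TZVP//B3LYP-D3(BJ)/def2-SVP in the gas phase. The third one brings a 24.8 kcal/mol barrier in electronic energy above the reactant at its lowest located minimum at ωB97X-D/def2-TZVP//B3LYP-D3(BJ)/def2-SVP in the gas phase.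

Now for the two ends of the step. How do they stand to each other? At the level of the geometry, the calculation finds a reaction energy of 2.1 kcal/mol in electronic energy between the separate, relaxed molecules of the two sides at B3LYP-D3(BJ)/def2-SVP in the gas phase. Going through the single points in the same order, you meet a reaction energy of 5.2 kcal/mol in electronic energy between the separate, relaxed molecules of the two sides at M06-2X/6-31G(d)//B3LYP-D3(BJ)/def2-SVP in the gas phase. Next comes a reaction energy of 6.0 kcal/mol in electronic energy between the separate, relaxed molecules of the two sides at PBE0-D3(BJ)/def2-TZVP//B3LYP-D3(BJ)/def2-SVP in the gas phase. The third entry is a reaction energy of 5.1 kcal/mol in electronic energy between the separate, relaxed molecules of the two sides at ωB97X-D/def2-TZVP//B3LYP-D3(BJ)/def2-SVP in the gas phase.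

Back to the barrier, and to one last question: what is the shift at each single point, measured against the level of the geometry? For the first one, in electronic energy in the gas phase, the change from B3LYP-D3(BJ)/def2-SVP to M06-2X/6-31G(d)//B3LYP-D3(BJ)/def2-SVP raises the barrier, counted from the reactant at its lowest located minimum, by 3.9 kcal/mol. For the second one, in electronic energy in the gas phase, the change from B3LYP-D3(BJ)/def2-SVP to PBE0-D3(BJ)/def2-TZVP//B3LYP-D3(BJ)/def2-SVP moves the barrier, counted from the reactant at its lowest located minimum, by 0.5 kcal/mol, which counts as about the same. And for the third one, in electronic energy in the gas phase, the change from B3LYP-D3(BJ)/def2-SVP to ωB97X-D/def2-TZVP//B3LYP-D3(BJ)/def2-SVP raises the barrier, counted from the reactant at its lowest located minimum, by 2.3 kcal/mol.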